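The question is which bonds change in the step `c1c(-n2nc(C(n3ncc(c3N)C#N)=O)c([O-:1])c2)ccc(c1)Cl.[CH2:9](c1ccc(F)cc1)[Br:8]>>C(n1ncc(c1N)C#N)(=O)c1nn(-c2ccc(cc2)Cl)cc1[O:1][CH2:9]c1ccc(F)cc1.[Br-:8]`, what its transition state looks like and how high its barrier is.

O1 carries the negative charge of the substrate and sits on a carbon of a five-membered ring with two adjacent nitrogens. One ring neighbour of that carbon bears a hydrogen, and the other bears a carbonyl group. The ring also has a chlorophenyl group on one of its nitrogens. The carbonyl carbon is bonded to a nitrogen of a second five-membered ring with two adjacent nitrogens, and that second ring carries an amino group and a cyano group. In the fluorobenzyl bromide, C9 is a methylene carbon bonded to Br8 and to a phenyl ring, with the fluorine para to C9.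

The drawing asks for one new bond and one lost bond: O1-C9 forms, C9-Br8 breaks, and Br8 leaves as bromide. In kind, the step is a halide displacement at carbon by an aryloxide.

Three matters are open. How long are the two bonds at the transition state? How far has each changed there? Which partner gives electrons?

For the two drawn bonds, the calculation shows C9-Br8 at 1.97 Å at the start of the path, and an O1-C9 distance of 1.44 Å at the end of the path. The transition state shows 1.97 Å for O1-C9 and 2.54 Å for C9-Br8 in the transition state.

Throughout, GFN2-xTB provided both the charges and the Wiberg bond orders. How far has each bond changed there? The optimised structure shows a bond order of 0.34 for O1-C9 in the transition structure and a bond order of 0.43 for C9-Br8.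

And the electrons? The substrate has given up charge at the transition state, and the fluorobenzyl bromide has taken up charge at the saddle point.

What is the barrier? Both geometries and energies rest on the neural network potential OrbMol v2. For the energy, the measure is gas-phase free energy (1 atm, 298 K, low modes treated after Grimme), from the complex of the two partners, except where stated. The step drawn here has a barrier of 19.9 kcal/mol. The path was followed from one initial conformer. The potential approximates ωB97M-V with def2-TZVPD.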